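How high is the barrier of this step, and how much does that number depend on the level of theory?

Start with the ring of atoms in which the bonds change, and read it off the reaction as drawn: `Cl[C:1]1=[CH:9]CC[CH:5]=[CH:2]1.C[C:4]#[C:8]C=O>>C[C:4]1=[C:8](C=O)[C@@H:9]2CC[C@H:5]1[CH:2]=[C:1]2Cl`. On the left, C1 carries the chlorine and a double bond to C9, C2 has a double bond to C5, and two methylene groups link C9 and C5. In the partner, C4 carries the methyl group and C8 the aldehyde group, with a triple bond between them. Two bonds form, C9-C8 and C5-C4. C1-C2 rises to a double bond, while C9-C1 and C2-C5 each drop to a single bond. C8-C4 is drawn triple on the left and double on the right. At the saddle point these reacting atoms form a ring of six atoms: C9, C1, C2, C5, C4 and C8.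

The step drawn here, read from left to right, is a Diels-Alder reaction with an alkyne as the dienophile. Turning an acyl group about its bond to the alkyne carbon can give more than one saddle point, and only one of them is given here, so its barrier is not shown to be the lowest; a check of eight reactions of amide, aldehyde, trifluoromethyl ketone and diester alkynes (b3lyp-d3bj with def2-svp, up to five starts each) found two to four, the two lowest about the same in height on six, close on two.

The saddle point and the minima on both sides were optimised at B3LYP-D3(BJ)/def2-SVP, and every other level in this answer is a single point on those geometries. Three questions stand open. How high is the barrier at each level? What does the reaction energy come to at each? By how much does each other level shift the barrier against the level of the geometry?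

For the numbers that come next, unless the sentence names something else, read every energy as electronic energy at B3LYP-D3(BJ)/def2-SVP in the gas phase and every barrier as measured from the separated molecules. Our starting point is a barrier that comes to 12.8 kcal/mol in electronic energy above the separated molecules at B3LYP-D3(BJ)/def2-SVP in the gas phase. The single points then bring a barrier that comes to 18.0 kcal/mol in electronic energy above the separated molecules at M06-2X/6-311+G(d,p)//B3LYP-D3(BJ)/def2-SVP in the gas phase. Beside it stands a barrier that comes to 13.5 kcal/mol in electronic energy above the separated molecules at PBE0-D3(BJ)/def2-TZVP//B3LYP-D3(BJ)/def2-SVP in the gas phase. The remaining single point yields a barrier that comes to 19.8 kcal/mol in electronic energy above the separated molecules at ωB97X-D/6-311+G(d,p)//B3LYP-D3(BJ)/def2-SVP in the gas phase.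

Now the reaction energies. The calculation starts here from a -56.7 kcal/mol reaction energy in electronic energy between the separate, relaxed molecules of the two sides at B3LYP-D3(BJ)/def2-SVP in the gas phase. The single points then bring a -53.9 kcal/mol reaction energy in electronic energy between the separate, relaxed molecules of the two sides at M06-2X/6-311+G(d,p)//B3LYP-D3(BJ)/def2-SVP in the gas phase. Beside it stands a -60.5 kcal/mol reaction energy in electronic energy between the separate, relaxed molecules of the two sides at PBE0-D3(BJ)/def2-TZVP//B3LYP-D3(BJ)/def2-SVP in the gas phase. The remaining single point yields a -56.0 kcal/mol reaction energy in electronic energy between the separate, relaxed molecules of the two sides at ωB97X-D/6-311+G(d,p)//B3LYP-D3(BJ)/def2-SVP in the gas phase.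

Now set each barrier beside the one at the level of the geometry, in the order used so far. For the opening single point, in electronic energy in the gas phase, the change from B3LYP-D3(BJ)/def2-SVP to M06-2X/6-311+G(d,p)//B3LYP-D3(BJ)/def2-SVP raises the barrier, counted from the separated molecules, by 5.2 kcal/mol. For the second, in electronic energy in the gas phase, the change from B3LYP-D3(BJ)/def2-SVP to PBE0-D3(BJ)/def2-TZVP//B3LYP-D3(BJ)/def2-SVP moves the barrier, counted from the separated molecules, by 0.7 kcal/mol: the two values count as about the same. For the third, in electronic energy in the gas phase, the change from B3LYP-D3(BJ)/def2-SVP to ωB97X-D/6-311+G(d,p)//B3LYP-D3(BJ)/def2-SVP raises the barrier, counted from the separated molecules, by 7.0 kcal/mol.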